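Which bonds have to be made and broken, and between which named atoms, in `COC(OC)[CH2:2][CH2:8][N+:3](C)(C)[CH2-:7]>>C[N:3](C)[CH3:7].COC(OC)[CH:2]=[CH2:8]`? The step drawn here, read from left to right, is an alpha',beta elimination of a free ammonium ylide over five centres, the ylide carbon taking the beta hydrogen, giving an alkene and a tertiary amine. H2-C7 forms. H2-C2 and C8-N3 break. C2-C8 rises to a double bond.

What is the molecule on the left? It is one ammonium ylide. N3 carries the formal positive charge and four carbons: two methyl groups, C7 and C8. C7 is a methylene end with the formal negative charge, bound to N3 as its only heavy neighbour. C8 is a methylene that links N3 to C2. C2 holds H2, one further hydrogen and a carbon that bears one hydrogen and two methoxy groups.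

And what stands on the right? You have two separate molecules, neither with a formal charge. One is trimethylamine, where N3 holds three methyl groups and C7 is one of them. C7 carries two hydrogens on the left and three on the right, the former H2 among them. The other is a three-carbon alkene with C8 as its terminal methylene. Its C2 holds one hydrogen and the carbon with the two methoxy groups.

The comparison is of electronic energies in the gas phase; the two levels differ in how the energy is computed, not in the structures: the geometries are those of B3LYP-D3(BJ)/def2-SVP; each reaction energy is taken between the separate, relaxed molecules of the two sides. For this step the calculation gives a reaction energy of -38.7 kcal/mol at B3LYP-D3(BJ)/def2-SVP and of -40.3 kcal/mol at B3LYP-D3(BJ)/def2-TZVP; the shift is -1.6 kcal/mol. Among the 35 steps counted for this class, shifts run from -3.3 kcal/mol to -1.0 kcal/mol in eight cases of ten, with a median of -2.2 kcal/mol; this step is among those counted and lies inside that span. On a further step of the class, the reaction energy at B3LYP-D3(BJ)/def2-TZVP is estimated as the one at B3LYP-D3(BJ)/def2-SVP less 2.2 kcal/mol, give or take 1.2 kcal/mol, as far as that span reaches from the median; the margin tells how well the one level can stand in for the other in this class, not how accurate either is; in this class the margin exceeds half of the median shift (1.2 kcal/mol against 2.2 kcal/mol): eight of ten counted steps shift the same way, by anything from -3.3 kcal/mol to -1.0 kcal/mol, so the rule gives the direction rather than the size. This step by the rule: -38.7 kcal/mol less 2.2 kcal/mol comes to -40.9 kcal/mol, against -40.3 kcal/mol at B3LYP-D3(BJ)/def2-TZVP; the two values lie 0.6 kcal/mol apart, inside the margin; taken over unchanged, the value at B3LYP-D3(BJ)/def2-SVP would lie 1.6 kcal/mol from the one at B3LYP-D3(BJ)/def2-TZVP.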